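The forecaster saw two drawn molecules, the atom labels, the list of bonds that change and the name of the method; it saw no geometry, no energy and no orbital of the calculation. Partner A is `[O-:3][N+:5]#[C:9]C1CC1`, which bears O3, N5 and C9, and partner B is `CN(C)/[CH:1]=[CH:6]/C#N`, which bears C1 and C6. The product is `CN(C)[C@@H:1]1[O:3][N:5]=[C:9](C2CC2)[C@H:6]1C#N`, a ring of five atoms as drawn, closed by two new bonds. C9-C6 forms between the carbon that carries the cyclopropyl group and the carbon that carries the cyano group. O3-C1 forms between the terminal oxygen and the carbon that carries the dimethylamino group.

From these structures the forecaster reasoned that the amino group pushes electron density toward C6 while the cyano group pulls it there. It reasoned that C6 would be the nucleophilic carbon of the alkene and that C1 would be the electrophilic one. To the forecaster C9 was the electrophilic end of the other molecule and O3 its nucleophilic end. The leading interaction should then be donation from C6 into C9, and the carbon-carbon distance was expected to be the shorter of the two at the saddle point. The forecaster judged the orbital match good and the amino donor strong, so it expected a low barrier. It thought the cyclopropyl group would neither raise the barrier much nor block the approach. Some cost was expected from the lost conjugation in the alkene and from bending the linear three-atom unit. The forecaster argued that a low barrier and a long carbon-oxygen contact should place the transition state early on the path.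

The geometry comes before anything else. At the optimised saddle point the reacting atoms form a ring of five atoms, and the carbon-carbon contact appears as C9-C6 measuring 2.14 Å at the transition state. On this distance, the forecast of 2.15 Å for C9-C6 came out 0.01 Å too long, which counts as a hit. The second contact of the ring appears as O3-C1 measuring 2.42 Å. The forecast of 2.45 Å for O3-C1 came out 0.03 Å too long, which counts as a hit. For scale, the closed ring has C9-C6 measuring 1.52 Å at the product end of the path and O3-C1 measuring 1.47 Å.

How far the bonding has come is a separate question from the distances, and it needs a convention: bond orders are Wiberg bond orders in the IAO basis and charges are IAO charges, at B3LYP-D3(BJ)/def2-SVP. By that count C9-C6 stands at 34% of its change in bond order at the transition state, and O3-C1 stands at 19% of its change in bond order. As a mean, the two forming bonds have made 26% of their change in bond order on average. Regarding the place of the saddle point on the path, the blind forecast that the transition state would be early holds: this is an early transition state.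

The energies remain, and their convention is stated once: the level is ωB97M-V/def2-TZVP//B3LYP-D3(BJ)/def2-SVP in the gas phase and the energies are given in electronic energy, unless something else is named; a barrier is counted from the complex of the two partners. A decomposition is available from the separated molecules, in which the 21.3 kcal/mol of electronic energy to distort partner A, the 5.3 kcal/mol of electronic energy to distort partner B and the electronic interaction energy of -20.0 kcal/mol between them add up to the barrier of 6.6 kcal/mol in electronic energy above the separated molecules at B3LYP-D3(BJ)/def2-SVP in the gas phase. The ring closure itself carries a reaction energy of -31.9 kcal/mol in electronic energy between the minima at the two ends of the path at ωB97M-V/def2-TZVP//B3LYP-D3(BJ)/def2-SVP in the gas phase. Counted from the complex, the calculation arrives at a barrier in electronic energy above the complex of the two partners at ωB97M-V/def2-TZVP//B3LYP-D3(BJ)/def2-SVP in the gas phase that comes to 19.7 kcal/mol. Set against this value, the blind forecast of 10.0 kcal/mol for the barrier in electronic energy above the complex of the two partners at ωB97M-V/def2-TZVP//B3LYP-D3(BJ)/def2-SVP in the gas phase came out 9.7 kcal/mol too low.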